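`C[C:9](C)=[O+:1][O-:5].N#CC1([SH:8])CC1`

Two methyl groups sit on the reacting carbon C9 of the left-hand molecule in `C[C:9](C)=[O+:1][O-:5].N#CC1([SH:8])CC1>>C[C:9](C)([O:1][OH:5])[S:8]C1(C#N)CC1`, and a cyano group stands on the ring carbon that bears S8 in the other molecule.

As drawn, from left to right, this step is an addition of the S-H bond of a single thiol molecule across a carbonyl oxide, computed in the gas phase.

The reactant side holds two molecules. The carbonyl oxide `C[C:9](C)=[O+:1][O-:5]` carries a formal positive charge on O1 and a formal negative charge on its outer oxygen, O5, and C9 is drawn with a double bond to O1. The thiol `N#CC1([SH:8])CC1` is a cyclopropane derivative, and its sulfur, S8, bears the hydrogen H8. The product side holds one molecule, `C[C:9](C)([O:1][OH:5])[S:8]C1(C#N)CC1`, and it carries no formal charges. Two bonds form and one breaks. The new bond C9-S8 joins the carbon of the carbonyl oxide to the sulfur of the thiol. The new bond O5-H8 forms at the outer oxygen, and S8-H8 breaks, so the former H8 stands on O5 on the product side. C9-O1 drops to a single bond. On the product side, O5 is the end of a hydroperoxy group, and S8 is a thioether sulfur that links C9 to the ring. C9 therefore bears both the hydroperoxy group and the sulfur on the product side.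

The level is B3LYP-D3(BJ)/def2-SVP in the gas phase, for geometries and harmonic frequencies too; in this class two molecules become one; a reaction energy here is the product side's energy less the reactant side's, taken between the separate, relaxed molecules of the two sides; free energies are for ideal gases at 298.15 K, each species at 1 atm; the entropy term of a correction is minus that temperature times the change of entropy, so a loss of entropy gives it a plus sign.

The correction of this step is +17.8 kcal/mol: its reaction energy is -43.5 kcal/mol in electronic energy and -25.7 kcal/mol in free energy.

The entropy term, taken alone, is +13.9 kcal/mol: joining two molecules into one turns translation and rotation into vibration; the rest of the correction, +3.9 kcal/mol, is zero-point energy and thermal enthalpy.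

Over 30,148 computed steps of every class in which two molecules become one (up to 28 non-hydrogen atoms), the median correction is +18.1 kcal/mol, four in five from +16.0 kcal/mol to +19.8 kcal/mol; where no class is known, the rule by the count of molecules serves: add 18.1 kcal/mol to the electronic reaction energy and keep a margin of 2.1 kcal/mol. That count is mostly of cycloadditions, though, and a whole class of any kind can lie outside its margin, often at about 15 kcal/mol.

The 92 steps counted for this class have their median correction at +17.8 kcal/mol, and four in five of the corrections lie between +17.0 kcal/mol and +19.1 kcal/mol; this step's own correction lies inside that range.

The class's own rule puts the reaction energy in free energy of a further step of the class at its electronic reaction energy plus 17.8 kcal/mol, margin 1.3 kcal/mol, that range's farthest reach from its median, which covers at least four in five of the counted steps; neither margin says how accurate a reaction energy is at this level: each measures the spread of the correction.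

This step by the count of molecules: -25.4 kcal/mol, against -25.7 kcal/mol from the calculation, a gap of 0.3 kcal/mol, inside the count's margin of 2.1 kcal/mol.

The class's rule on this step: -43.5 kcal/mol plus 17.8 kcal/mol gives -25.7 kcal/mol, which is the computed value to the tenth; of the two the class's rule lands nearer.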